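`CC(C)c1cc[n:1]cc1.C[C:8](=[O:9])[O:5][OH:3]`

Look first at what is drawn, class. On the left you have a six-membered ring with N1 as its one nitrogen, and the ring carbon across from N1 carries an isopropyl group. Beside it stands a molecule with two linked oxygens: O3 carries H3 and is joined to O5, O5 sits on C8, and C8 carries a methyl group and the doubly bonded O9. Here is the whole step: `CC(C)c1cc[n:1]cc1.C[C:8](=[O:9])[O:5][OH:3]>>CC(C)c1cc[n+:1]([O-:3])cc1.C[C:8]([OH:9])=[O:5]`. As drawn, from left to right, this step is an oxidation of a pyridine at nitrogen to its N-oxide by a peracid.

Count what must change as you read across. N1-O3 forms and so does H3-O9, while O3-H3 and O3-O5 break. In the drawing, O5-C8 rises to a double bond and C8-O9 drops to a single bond.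

What might you make of this from the structures alone? Here is what a forecaster expected. The forecaster reasoned that the lone pair on N1 should attack O3 and push out O5. The forecaster expected N1-O3 and O3-O5 to change together, with neither bond in the lead. H3 was thought to stay on O3 at the transition state. It would cross to O9 only once the oxygen had been handed over. That would give one transition state on a path with two stages, oxygen transfer and then proton relay. The forecaster judged that the transition state should lie near the middle of the path. The forecaster concluded that the weak O3-O5 bond should keep the barrier down.

Now follow the atoms along the path. The level is B3LYP-D3(BJ)/def2-SVP in the gas phase, the energies are given in electronic energy and a barrier is counted from the complex of the two partners, unless something else is named, and the charges are IAO charges and the bond orders are of Wiberg's kind, in the IAO basis. Keep your eye on O3 and H3: once 26% of the stretch of the path in which the bonds change lies behind, the electronic energy at B3LYP-D3(BJ)/def2-SVP in the gas phase has come to 23.7 kcal/mol above the complex of the two partners; N1-O3 measures 1.96 Å (bond order 0.31), H3-O9 measures 1.66 Å (0.13), O3-H3 measures 1.00 Å (0.72), O3-O5 measures 1.73 Å (0.63).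

Where does the transition state lie? 45% of the stretch of the path in which the bonds change lies before the transition state. The blind forecast that the transition state would be central does not hold: early or late is judged here by the bond orders: on average the four forming and breaking bonds have come 29% of their way at the transition state (early under 40%, late over 60%), which makes it early; the place on the way, in per cent of the stretch, is a second measure. Compare O3-O5 with N1-O3: at the transition state, O3-O5 is further along than N1-O3.

How high is the barrier? The calculation gives a barrier of 30.8 kcal/mol at ωB97M-V/def2-TZVP//B3LYP-D3(BJ)/def2-SVP in the gas phase, in electronic energy, above the complex of the two partners. The path itself has a barrier of 25.5 kcal/mol at B3LYP-D3(BJ)/def2-SVP in the gas phase, in electronic energy, above the complex of the two partners. The blind forecast of 17.0 kcal/mol for the barrier in electronic energy above the complex of the two partners at B3LYP-D3(BJ)/def2-SVP in the gas phase turned out 8.5 kcal/mol too low.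

And do the bonds change together or one after the other? The blind forecast that the two bonds would change together along the path does not hold: along the path O3-O5 changes before N1-O3. O3-O5 has made half of its change by 41% of the stretch of the path in which the bonds change, and N1-O3 has made half of its change by 58% of that stretch. Turn to H3-O9 and O3-H3: H3-O9 has made half of its change by 82% of that stretch, and O3-H3 has made half of its change by 88% of that stretch.

In how many stages do the bonds change? The blind forecast that the path would run in two stages does not hold: along the path the bonds change in one stage.

Return to O3 and H3: once 100% of the stretch of the path in which the bonds change lies behind, the electronic energy at B3LYP-D3(BJ)/def2-SVP in the gas phase has come to 6.1 kcal/mol below the complex of the two partners; N1-O3 measures 1.37 Å (bond order 1.13), H3-O9 measures 1.04 Å (0.66), O3-H3 measures 1.52 Å (0.20), O3-O5 measures 2.31 Å (0.02). The path goes on beyond the point at 100% of that stretch: the energy there is still 24.3 kcal/mol above the minimum at the product end of the path. The calculation finds a reaction energy of -30.4 kcal/mol at B3LYP-D3(BJ)/def2-SVP in the gas phase, in electronic energy, between the minima at the two ends of the path.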